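`O=c1c([C@@H](C(C)=O)c2ccccc2)[c:2](oc2c1ccc(c2)C#C)[O-:7].C[CH2:5][Br:4]`

The bonds at stake are O7-C5 and C5-Br4, in `O=c1c([C@@H](C(C)=O)c2ccccc2)[c:2](oc2c1ccc(c2)C#C)[O-:7].C[CH2:5][Br:4]>>[C@H](c1ccccc1)(c1[c:2]([O:7][CH2:5]C)oc2c(c1=O)ccc(C#C)c2)C(=O)C.[Br-:4]`. O7-C5 forms and C5-Br4 breaks. On the reactant side O7 bears the formal negative charge; on the product side Br4 bears it, as bromide.

What happens here is an SN2 attack on an alkyl halide by an aryloxide.

A sceptic asks what has to be known before any barrier for this step means something. Which kind of energy is quoted? Is the count made from two separated molecules, or from the pair that they form? One saddle point carries several correct numbers, and each needs its description beside it.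

For a first figure, the zero is the isolated molecules, with gas-phase electronic energy, unless noted. OrbMol v2 (a neural network potential) provided both geometries and energies. The step faces a 15.3 kcal/mol barrier, in electronic energy, above the isolated molecules. The path was traced from one starting conformer.

What has to be added to bare electronic energy for a figure that includes vibrations and a standard state? The treatment of low modes after Grimme gives each vibration an entropy between that of a harmonic oscillator and that of a free rotor, closer to the rotor the softer the vibration, while zero-point energy and enthalpy stay harmonic. With that treatment the step faces a 28.0 kcal/mol barrier, in free energy (298 K and 1 atm, low modes treated after Grimme), above the separate molecules. Put as a shift, free energy in place of electronic energy raises the barrier from the separated molecules by 12.7 kcal/mol.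

What remains to be asked is the zero. What does the count look like when the two partners are taken as one pair? The step then shows a 23.5 kcal/mol barrier, in electronic energy, above the partners' complex. Counting from the two partners' complex instead of the isolated molecules puts 8.2 kcal/mol on the electronic barrier. The free-energy counterpart is a 24.5 kcal/mol barrier, in free energy, above the complex of both partners. The potential imitates ωB97M-V/def2-TZVPD.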